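`O=[C:9]1[CH2:5]/[C:3](=C/Cc2ccccc2)[O:7]1>>O=[C:9]=[O:7].C(Cc1ccccc1)=[C:3]=[CH2:5]`

`O=[C:9]1[CH2:5]/[C:3](=C/OC(F)(F)F)[O:7]1>>O=[C:9]=[O:7].FC(F)(F)OC=[C:3]=[CH2:5]`

As drawn, from left to right, either reaction is a loss of carbon dioxide from a 4-alkylidene beta-lactone to an allene.

The benzyl member and the trifluoromethoxy member share one core: a four-membered lactone ring of three carbons and one oxygen, with an exocyclic carbon-carbon double bond on the ring. The labels mark the same atoms in each reaction. C9 is the carbonyl carbon, C5 the ring methylene, C3 the ring carbon bearing the exocyclic double bond, and O7 the ring oxygen, which links C3 to C9. Two bonds break, C5-C9 and O7-C3. C5-C3 rises to a double bond, and C9-O7 rises to a double bond. C9, O7 and the carbonyl oxygen make up the carbon dioxide; C3 and C5 remain in the allene, with C3 as its central carbon and C5 as its methylene end. The one group that is changed stands on the unlabelled exocyclic carbon, which also bears a hydrogen and is double-bonded to C3 in reactant and product alike. The group is therefore next to a reacting atom's neighbour, one atom further off than that carbon. In the benzyl member it is joined through its methylene carbon, and in the trifluoromethoxy member through its oxygen.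

A barrier means, for both members, the height above the reactant at its lowest located minimum; which barrier is the lower is said only for gaps over 1.0 kcal/mol; both levels use one set of geometries, optimised at B3LYP-D3(BJ)/def2-SVP; the numbers compared are electronic energies in the gas phase.

At B3LYP-D3(BJ)/def2-SVP the barrier is 44.3 kcal/mol for the benzyl member and 54.5 kcal/mol for the trifluoromethoxy member, a gap of 10.2 kcal/mol with the benzyl member as the lower.

At B3LYP-D3(BJ)/def2-TZVP one finds a barrier of 41.2 kcal/mol for the benzyl member and of 52.3 kcal/mol for the trifluoromethoxy member; between the two lies a gap of 11.1 kcal/mol, the benzyl member being the lower.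

The change from B3LYP-D3(BJ)/def2-SVP to B3LYP-D3(BJ)/def2-TZVP moves the benzyl member's barrier by -3.1 kcal/mol and the trifluoromethoxy member's by -2.2 kcal/mol; the gap between the two, counted as the trifluoromethoxy member's barrier less the benzyl member's, changes from +10.2 kcal/mol to +11.1 kcal/mol, by 0.9 kcal/mol.

Across 48 counted pairs of 48 reactions in this class, a gap moves by 0.3 kcal/mol in the median where a barrier moves by 3.6 kcal/mol (sizes alone), and by 1.0 kcal/mol or less in eight pairs of ten; among the 35 pairs with a called gap at B3LYP-D3(BJ)/def2-SVP the order is the same at B3LYP-D3(BJ)/def2-TZVP for 32, the other way round for none and too close to call for 3; this pair is one of those counted.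

With a further pair of the class in view, the estimate of the gap at B3LYP-D3(BJ)/def2-TZVP is the gap at B3LYP-D3(BJ)/def2-SVP, to within 1.0 kcal/mol in eight cases of ten; a barrier by itself moves by 3.6 kcal/mol in the median, at least twice as far as a gap (0.3 kcal/mol); none of these numbers says how accurate either level is.

Here the gap moves by 0.9 kcal/mol, which is within the allowance of 1.0 kcal/mol; and the order stands: the lower barrier is the benzyl member's at B3LYP-D3(BJ)/def2-SVP and at B3LYP-D3(BJ)/def2-TZVP.

How often such an estimate holds was counted on some computed cases of the class; for further cases it may hold less often.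

The barriers are better taken from ωB97M-V/def2-TZVP, which on the same geometries gives 48.7 kcal/mol for the benzyl member and 58.8 kcal/mol for the trifluoromethoxy member.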